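`CCC[C@@:9]1(C)[CH2:2][C:1](=O)[N:4]1C`

Two bonds have to break in this step, C2-C1 and C9-N4, in the reaction `CCC[C@@:9]1(C)[CH2:2][C:1](=O)[N:4]1C>>CCC[C:9](C)=[CH2:2].C[N:4]=[C:1]=O`. The reactant `CCC[C@@:9]1(C)[CH2:2][C:1](=O)[N:4]1C` has a four-membered ring. The ring atoms, read round the ring, are C9, C2, C1 and N4. C1 is the carbonyl carbon and bears the oxygen, N4 bears a methyl group, C2 is a methylene carbon, and C9 bears a methyl group and a propyl group. C2-C1 and C9-N4 share no atom, so the ring comes apart into two molecules. One molecule keeps C9 and C2, `[CH2:2]=[C:9](C)CCC`, and there C2-C9 rises to a double bond. The other keeps C1 and N4, `C[N:4]=[C:1]=O`, and there N4-C1 rises to a double bond. The oxygen stays on C1, the methyl group stays on N4, and the propyl and methyl groups stay on C9. As drawn, from left to right, this step is a [2+2] cycloreversion of a beta-lactam to an alkene and an isocyanate.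

What is open is the course of the two breaking bonds, the place of the transition state and the height of the barrier. For what comes, energies are given in electronic energy at B3LYP-D3(BJ)/def2-SVP in the gas phase and a barrier is counted from the minimum at the reactant end of the path, unless something else is named. Bond orders are Wiberg bond orders in the IAO basis and charges are IAO charges. The atoms to look at on the way from the reactant end are C2, C1, C9 and N4. In the calculation, the point at 3% of the stretch of the path in which the bonds change has an electronic energy at B3LYP-D3(BJ)/def2-SVP in the gas phase of 19.7 kcal/mol above the minimum at the reactant end of the path, with 1.52 Å for C2-C1 (bond order 0.93), 1.72 Å for C9-N4 (0.83).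

Do C2-C1 and C9-N4 change together or one after the other? Along the path C9-N4 changes before C2-C1. C9-N4 is half changed at 42% of the stretch of the path in which the bonds change, and C2-C1 is half changed at 68% of that stretch. The path runs in one stage.

Where on the path does the transition state lie? The transition state lies at 66% of the stretch of the path in which the bonds change. How far have C2-C1 and C9-N4 changed at that place? At the transition state the two breaking bonds stand, on average, at 67% of their change in bond order; under 40% counts as early and over 60% as late, so it is late; the per cent of the stretch measures something else, the place on the way. Which of the two bonds has come further there? At the transition state, C9-N4 is further along than C2-C1. What lengths and bond orders do C2-C1 and C9-N4 have at the transition state? The point at 66% of the stretch of the path in which the bonds change has an electronic energy at B3LYP-D3(BJ)/def2-SVP in the gas phase of 50.7 kcal/mol above the minimum at the reactant end of the path, with 1.85 Å for C2-C1 (bond order 0.50), 2.38 Å for C9-N4 (0.11).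

How high is the barrier of this step? The climb comes out as a barrier that comes to 50.7 kcal/mol in electronic energy above the minimum at the reactant end of the path at B3LYP-D3(BJ)/def2-SVP in the gas phase, beside a barrier that comes to 53.3 kcal/mol in electronic energy above the minimum at the reactant end of the path at ωB97M-V/def2-TZVP//B3LYP-D3(BJ)/def2-SVP in the gas phase.

Beyond the transition state, the atoms to look at are again C2, C1, C9 and N4. The point at 96% of the stretch of the path in which the bonds change has an electronic energy at B3LYP-D3(BJ)/def2-SVP in the gas phase of 39.1 kcal/mol above the minimum at the reactant end of the path, with 2.29 Å for C2-C1 (bond order 0.11), 2.57 Å for C9-N4 (0.01). The point at 96% of that stretch is not the path's end: its energy stands 24.8 kcal/mol above the minimum at the product end of the path. The calculation finds a reaction energy of 14.3 kcal/mol in electronic energy between the minima at the two ends of the path at B3LYP-D3(BJ)/def2-SVP in the gas phase.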